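Notes to self, for rereading later. Start at the reactant end of the path, with every bond of the starting molecule still in place and nothing changed yet. The step as drawn: `COC(=O)C[C@:9]1(c2ccccc2)[CH2:6][C:5](=O)[O:2]1>>COC(=O)C[C:9](c1ccccc1)=[CH2:6].O=[C:5]=[O:2]`. As drawn, from left to right, this step is a loss of carbon dioxide from a beta-lactone ([2+2] cycloreversion to an alkene).

The left side is one molecule, the beta-lactone. Its ring has four members: three carbons and one oxygen. Walking round it by the labels: O2 is bonded to C5 and to C9, C5 is bonded to C6, and C6 is bonded to C9, which closes the ring.

Now atom by atom. C5 is the carbonyl carbon of the lactone. Besides its ring neighbours O2 and C6, it carries one double-bonded oxygen outside the ring, and that oxygen has no label. C6 is a plain ring methylene, with two hydrogens and no other group on it. C9 is where the substituents are. It carries no hydrogen, and its four bonds go to O2, C6, a phenyl ring and a side-chain methylene. That methylene bears the methyl ester group. C9 is also the one stereocentre of the molecule, drawn with a defined configuration. O2 has only its two ring bonds.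

The right side is two molecules. One is carbon dioxide, made of C5, O2 and the unlabelled oxygen. The other is an alkene in which C9 and C6 are joined by a double bond. C6 is now a terminal methylene, and C9 keeps the phenyl ring and the side chain with the ester group. C9 is no longer a stereocentre in this product.

Bookkeeping for the bonds: all four bonds of the ring change. C6-C5 breaks. C9-O2 breaks. These two share no atom, so they stand opposite each other in the ring. C6-C9 rises to a double bond. O2-C5 rises to a double bond. These two are also opposite each other, and neither is a new connection, since both atom pairs are already bonded in the reactant. The molecule therefore splits into two fragments, one holding C9 and C6 and the other holding C5 and O2. The phenyl ring, the side-chain methylene and the ester group keep all their bonds as drawn.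

How far a bond has come means the share that it has made of its change in Wiberg bond order between the path's two ends; energies are electronic, at B3LYP-D3(BJ)/def2-SVP, in the gas phase, counted from the minimum at the reactant end of the path. 27.8 kcal/mol up to the saddle point, -16.4 kcal/mol from end to end of the path. At the saddle point C6-C5 measures 1.66 Å (bond order 0.72) and C9-O2 measures 2.31 Å (bond order 0.14). 54%: so far, on the mean, the two breaking bonds have come at the saddle point; over 142 steps of the class, computed alike, the median is 59%, and the middle eight tenths run from 57% to 60%: this step lies under the lower end of that span. Cut in two at their median reaction energy, -14.7 kcal/mol, these steps stand so: the more downhill half has its saddle points at a median of 59%, the other half at 59%: within a point of each other: in this class the two halves do not part; this step is of the more downhill half. Three classes computed alike, in the order of their median reaction energies, each with that median and with the median of how far the bonds have come at its saddle points: an epoxidation of an alkene by a peracid (the Prilezhaev reaction), 120 steps: -52.6 kcal/mol, 28%; this step's class, 142 steps: -14.7 kcal/mol, 59%; a four-electron ring opening of a 1-azetine, 284 steps: -6.2 kcal/mol, 46%. In 0 of every 100 steps of this step's class the bond that stands in C6-C5's place is further along at the saddle point than the one in C9-O2's, in 98 the other way round; in 2 the two are level or no call can be made; in this step C9-O2 is the further along. On a next step of this step's class allow for 2 points to either side of the class's median: eight of ten or more of its steps lie within that. B3LYP-D3(BJ)/def2-SVP puts this step's barrier too low: on the same geometries ωB97M-V/def2-TZVP gives 36.9 kcal/mol.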